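Notes to self on one step. The forecaster saw the structures, the bonds that change, the level and the medium. It saw no number of the calculation: no energy, no length, no charge.

The step as drawn: `CC(C)(c1ccccc1F)[C:8]#[CH:4].Cl[B:7](Cl)[Cl:6]>>CC(C)(c1ccccc1F)/[C:8](=[CH:4]/[Cl:6])[B:7](Cl)Cl`.

As drawn, from left to right, this step is a haloboration of an alkyne, boron and the halogen adding to one side over four centres.

Partner A is `[CH:4]#[C:8]C(C)(C)c1ccccc1F`, which bears C4 and C8, and partner B is `Cl[B:7](Cl)[Cl:6]`, which bears Cl6 and B7.

Reading the drawing: C4 is the terminal carbon and carries one hydrogen. C8 is joined to a quaternary carbon with two methyl groups and a phenyl ring bearing fluorine at the ortho position. C8-B7 forms, C4-Cl6 forms and B7-Cl6 breaks. The product keeps two chlorines on boron.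

The forecaster pictured boron pulling electron density out of the triple bond and Cl6 passing across to C4. It reasoned that partner B would be a strong electrophile and that partner A would be electron-rich enough. Boron arriving at the carbon next to the quaternary centre should cost some energy. The forecaster thought the polarisation poorly matched to Cl6 landing on the terminal C4. Bringing two molecules together should add an entropy cost on top. It judged that the strength of the electrophile would offset part of these costs. For the geometry, C8-B7 should already be a real bond at the saddle point, and B7-Cl6 should be stretched but unbroken. The forecaster concluded that the transition state would be central.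

Now the calculation, starting with the carbon-boron contact. The optimised saddle point has C8-B7 measuring 1.71 Å at the transition state. The forecast of 1.90 Å for C8-B7 came out 0.19 Å too long. The path ends with C8-B7 measuring 1.56 Å at the product end of the path.

Next, the bond that boron gives up. The path starts from B7-Cl6 measuring 1.75 Å at the reactant end of the path and reaches B7-Cl6 measuring 1.93 Å at the transition state. The forecast of 2.15 Å for B7-Cl6 came out 0.22 Å too long.

For the third drawn bond, the saddle point has C4-Cl6 measuring 2.47 Å, and the path ends with C4-Cl6 measuring 1.75 Å at the product end of the path.

How far has each bond come? By bond order is meant the Wiberg bond order in the IAO basis, by charge the IAO charge, at B3LYP-D3(BJ)/def2-SVP. C8-B7 has made 67% of its change in bond order at the transition state. C4-Cl6 has made 21% of its change in bond order, and B7-Cl6 has made 32% of its change in bond order. In raw numbers, the bond order of C8-B7 at the transition state, 0.66, is larger than that of C4-Cl6, 0.22. The link between the two alkyne carbons has a C8-C4 bond order of 2.17 at the transition state. On average the three forming and breaking bonds stand at 40% of their change in bond order. The blind forecast that the transition state would be central holds: the saddle point is central.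

What about electron flow between the partners? On the orbitals, the gap from the HOMO of partner B to the LUMO of partner A at B3LYP-D3(BJ)/def2-SVP, 8.0 eV, is larger than the gap from the HOMO of partner A to the LUMO of partner B at B3LYP-D3(BJ)/def2-SVP, 5.3 eV. Partner A has given up 0.35 e of charge at the transition state, and partner B has taken up 0.35 e of charge at the transition state. At the terminal carbon, the path starts with C4 with a charge of -0.24 e at the reactant end of the path and the saddle point has C4 with a charge of 0.03 e at the transition state.

Now the energies. Barriers are counted from the separated molecules; unless something else is named they are given in free energy (harmonic, 1 atm), in the gas phase, at ωB97X-D/def2-SVP//B3LYP-D3(BJ)/def2-SVP. Reaching the saddle-point shapes costs energy on both sides. The electronic distortion energy of partner B at B3LYP-D3(BJ)/def2-SVP in the gas phase, 30.9 kcal/mol, is larger than that of partner A, 20.8 kcal/mol. The 20.8 kcal/mol of electronic energy to distort partner A, the 30.9 kcal/mol of electronic energy to distort partner B and the electronic interaction energy of -38.6 kcal/mol between them add up to the barrier of 13.1 kcal/mol in electronic energy above the separated molecules at B3LYP-D3(BJ)/def2-SVP in the gas phase.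

For the step as a whole, the calculation gives a reaction energy of -4.6 kcal/mol in free energy (harmonic, 1 atm) between the separate, relaxed molecules of the two sides at ωB97X-D/def2-SVP//B3LYP-D3(BJ)/def2-SVP in the gas phase.

The climb in free energy comes next. On the geometries optimised at B3LYP-D3(BJ)/def2-SVP, the saddle point's and those of the minima on both sides, the barrier in free energy (harmonic, 1 atm) above the separated molecules in the gas phase comes to 26.4 kcal/mol at B3LYP-D3(BJ)/def2-SVP, 33.8 kcal/mol at M06-2X/def2-TZVP, 28.6 kcal/mol at PBE0-D3(BJ)/def2-TZVP, 31.2 kcal/mol at ωB97M-V/def2-TZVP and 29.2 kcal/mol at ωB97X-D/def2-SVP. The blind forecast of 22.0 kcal/mol for the barrier in free energy (harmonic, 1 atm) above the separated molecules at ωB97X-D/def2-SVP//B3LYP-D3(BJ)/def2-SVP in the gas phase came out 7.2 kcal/mol too low.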